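Begin with the ring of six reacting atoms in which the bonds change at the saddle point, and read it off the reaction as drawn: `CS[C:8](=[S:7])[O:9][CH2:4][C@@H:1](C)C=O>>CS[C:8]([SH:7])=[O:9].C[C:1](C=O)=[CH2:4]`. Walk round that ring with me: C1, H1, S7, C8, O9, C4, and back to C1. The step drawn here, read from left to right, is a Chugaev elimination.

What is the reactant? It is an open chain, and you can read it from one end to the other. At one end stands C8, a carbon that carries a methylsulfanyl group, with a double bond to S7 and a single bond to O9. O9 is joined to C4, a methylene carbon. C4 is joined to C1, and C1 bears three further groups: the hydrogen H1, a methyl group and a formyl group. So C1 is a stereocentre as drawn, and the formyl group sits directly on a reacting atom.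

What comes out? Two molecules. One of them keeps C8, S7, O9 and the methylsulfanyl group: C8 now has a double bond to O9 and a single bond to S7, and S7 carries the former H1. The other is an aldehyde: C1 still holds its methyl and formyl groups, and C4 is now a terminal methylene carbon. In this product the formyl group stands on C1, one end of the new double bond.

Which bonds change, then? H1 passes from C1 to S7, so H1-S7 forms and H1-C1 breaks. C4-O9 breaks as well, and that is the bond that parts the two product molecules. This gives you one bond formed and two broken. Three further bonds change their order: C1-C4 rises to a double bond, O9-C8 rises to a double bond, and C8-S7 drops to a single bond. All six changes belong to the same step.

How far a bond has come means the share that it has made of its change in Wiberg bond order between the path's two ends; energies are electronic, at B3LYP-D3(BJ)/def2-SVP, in the gas phase, counted from the minimum at the reactant end of the path. 34.9 kcal/mol up to the saddle point, +2.5 kcal/mol from end to end of the path. At the saddle point H1-S7 measures 1.68 Å (bond order 0.44), H1-C1 measures 1.33 Å (bond order 0.45) and C4-O9 measures 1.93 Å (bond order 0.42). The 110 steps of its class, computed alike, have a median of 46% for how far the three forming and breaking bonds have come at the saddle point, and eight of ten lie between 41% and 50%; here it is 50% on the mean: this step lies at the upper edge of that span, within a point of its end. These steps split at their median reaction energy, +5.0 kcal/mol: the less uphill half has its saddle points at a median of 44%, the other half at 47%: in this class the bonds have come less far at the saddle points of the less uphill steps; this step is of the less uphill half. Three classes computed alike, in the order of their median reaction energies, each with that median and with the median of how far the bonds have come at its saddle points: a loss of carbon dioxide from a dioxazolone to an isocyanate (the Lossen type), 239 steps: -46.1 kcal/mol, 45%; a 1,3-dipolar cycloaddition of an azide to an alkene, 470 steps: -20.4 kcal/mol, 35%; this step's class, 110 steps: +5.0 kcal/mol, 46%. Within 5 points of the median of this step's class: there lie eight of ten or more of its steps, and so much a next step of the class has to allow for; less far the less uphill that next step is.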